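I begin beside the moving bond of `c1(OC)c(OC)c[c:3]([c:5](-[c:1]2[c:8](C)nn3[c:7]2[n:2]c(nc3N(CC)CC)C)[cH:6]1)Br`, molecule A. Next to the axis of molecule A, C3 bears a bromine, C6 bears a hydrogen, C7 belongs to a fused ring and C8 bears a methyl group. C1 sits in a five-membered ring fused to a six-membered ring, and C5 sits in a benzene ring. Behind both geometries and energies stands a neural network potential, OrbMol v2. Now I turn to `c1cc(-c2ccc(cc2F)F)c2[c:11](n1)[c:9]([n+:10](cc2)[O-:12])-[c:13]1[cH:15]cc(c[c:14]1[CH3:16])NS(=O)(C)=O`, molecule B. Around C13-C9 of molecule B, C15 bears a hydrogen, C14 bears a methyl group, N10 bears an N-oxide oxygen and C11 belongs to a fused ring. C9 sits in a six-membered ring fused to a second six-membered ring, and C13 sits in a benzene ring.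

I look for what is alike. Each axis is a single bond between ring carbons, with a benzene ring on one end and a fused pair of rings on the other. The step, each time, is a biaryl-type turn through the plane. Then I look for what differs. The ring carrying the axis is five-membered in molecule A and six-membered in molecule B. The bromine has no counterpart in molecule B, and O12 has no counterpart at the axis of molecule A. The methoxy groups and the diethylamino group of molecule A lie away from the axis. The same goes for the difluorophenyl ring and the sulfonamide of molecule B. I set them aside.

I walk molecule A over the top first. At the transition state C7 of molecule A faces C6 and C8 faces C3. The angle between the two ring planes of molecule A is about 60° in the form it leaves, 0° at the saddle point and about 60° in the form it reaches. On the edge where C7 of molecule A faces C6, the closest contact at the transition state is N2···H6 at 1.94 Å. Then I walk molecule B the same way. Going through the plane brings C14 of molecule B past N10 and C15 past C11. In the form it leaves the twist of one ring against the other of molecule B is about 65°, at the saddle point 5°, in the form it reaches about 65°. Where C14 of molecule B passes N10, H16···O12 closes to 2.23 Å at the transition state.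

Now I turn to the energies. The measure is gas-phase electronic energy, from the starting form. I write down a climb of 13.9 kcal/mol to the saddle point for molecule A and a climb of 26.8 kcal/mol to the saddle point for molecule B. A single starting conformer stands behind each barrier. I check the ends as well. End minus start of molecule A comes to 0.1 kcal/mol, and the two count as level, and the end minus the start of molecule B comes to 0.3 kcal/mol, and the two count as level. I note where the energies come from. The potential stands in for ωB97M-V/def2-TZVPD. I set the pair side by side. The barrier of molecule B is 12.9 kcal/mol higher than that of molecule A. I keep both drawings in view. These are different molecules, so a gap in barrier need not come from the axis alone. I look at the paths last. One saddle point was computed per molecule, and more may exist.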